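How high is the barrier for this step, and what does its transition state look like?

Start with what the forecaster could see, and what it could not. It had the drawn structures, the bonds that change, the level and the medium; it had no number from the calculation. You can take the same view. The reaction as drawn is `FC(F)[C:4](=[O:5])[CH2:8][B:6]1OCCCO1>>FC(F)[C:4]([O:5][B:6]1OCCCO1)=[CH2:8]`. As drawn, from left to right, this step is a 1,3-shift of boron from carbon to oxygen in an alpha-boryl ketone. Read the left side slowly. B6 belongs to a six-membered ring with two oxygens and three carbons, and its third bond goes to the methylene carbon C8. C8 is joined to the carbonyl carbon C4, which carries O5 and a difluoromethyl group. On the right side B6 is bonded to O5, and C4 and C8 share a double bond. So B6-O5 forms and B6-C8 breaks, while C4-O5 drops to a single bond and C8-C4 rises to a double bond.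

Now follow the forecaster's reasoning. The forecaster pictured a cyclic arrangement of B6, C8, C4 and O5 at the transition state, with boron bridging carbon and oxygen. It reasoned that the empty orbital on boron should take up electron density from O5 as B6-C8 weakened. The forecaster argued that the two ring oxygens would reduce the Lewis acidity of boron, and that this would raise the barrier. It judged that the difluoromethyl group should make O5 less basic and should stabilize the developing enolate-like character at C8 and C4. The forecaster inferred a single figure for the barrier from these effects. The forecaster reasoned that a stronger bond to boron in the product should make the step exothermic, and that this would push the transition state toward the reactant side. It argued that the cyclic geometry would call for a stretched B6-C8 and a B6-O5 still longer than its final value. It concluded that the transition state would be central.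

Now we can turn to the calculation, beginning with the path itself. The path runs in one stage, and its saddle point has a single imaginary frequency of 520i cm-1. For the energies, energies are given in electronic energy at ωB97M-V/def2-TZVP//B3LYP-D3(BJ)/def2-SVP in the gas phase and a barrier is counted from the minimum at the reactant end of the path, unless something else is named.

How high is the climb? Keeping the structures of the saddle point and of the minima on both sides as B3LYP-D3(BJ)/def2-SVP gave them, the barrier in electronic energy above the minimum at the reactant end of the path in the gas phase is 33.2 kcal/mol at B3LYP-D3(BJ)/def2-SVP, 33.5 kcal/mol at M06-2X/6-311+G(d,p), 35.2 kcal/mol at ωB97X-D/6-311+G(d,p), 33.6 kcal/mol at ωB97X-D/def2-TZVP and 31.8 kcal/mol at ωB97M-V/def2-TZVP. The blind forecast of 22.0 kcal/mol for the barrier in electronic energy above the minimum at the reactant end of the path at ωB97M-V/def2-TZVP//B3LYP-D3(BJ)/def2-SVP in the gas phase turned out 9.8 kcal/mol too low. The step as a whole comes to a -12.2 kcal/mol reaction energy in electronic energy between the minima at the two ends of the path at ωB97M-V/def2-TZVP//B3LYP-D3(BJ)/def2-SVP in the gas phase.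

Next, look at the two bonds at boron. The reactant has a B6-C8 distance of 1.58 Å at the reactant end of the path, and the optimised saddle point has a B6-C8 distance of 1.84 Å at the transition state. The forecast of 1.92 Å for B6-C8 turned out 0.08 Å too long, which counts as a hit. On the oxygen side, the product has a B6-O5 distance of 1.37 Å at the product end of the path, and the saddle point has a B6-O5 distance of 1.63 Å at the transition state. The forecast of 1.85 Å for B6-O5 turned out 0.22 Å too long.

That leaves the look of the transition state, and here one definition helps: by bond order is meant the Wiberg bond order in the IAO basis, by charge the IAO charge, at B3LYP-D3(BJ)/def2-SVP. The saddle point has B6-O5 with a bond order of 0.59 at the transition state and B6-C8 with a bond order of 0.55. In the carbon-oxygen chain it has C8-C4 with a bond order of 1.27 and C4-O5 with a bond order of 1.45. Counting the distance covered, B6-O5 has covered 56% of the way to its product bond order, and B6-C8 has covered 41% of the way to its product bond order. On average the two forming and breaking bonds stand at 48% of their change in bond order, with a synchronicity of 0.85 at the transition state. B6-O5 makes up 36% of the stretching of the two forming and breaking bonds in the imaginary mode, and B6-C8 makes up 64% of the stretching of the two forming and breaking bonds in the imaginary mode. The blind forecast that the transition state would be central holds: the transition state is central.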